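I start with the drawing: `Fc1ccccc1[C:6]#[N+:10][CH-:3]/[CH:4]=[CH:9]\[CH3:5]>>Fc1ccccc1/[CH:6]=[N:10]/[CH:3]=[CH:4]\[CH:9]=[CH2:5]`. C6 carries the aromatic ring, and that ring has fluorine on the carbon next to the one bonded to C6. C6 is triply bonded to N10, which bears a formal plus charge. N10 is joined to C3, which bears a formal minus charge. From C3 the chain runs to C4, C4 is double-bonded to C9, and C9 carries the methyl carbon C5. H5 sits on C5.

As drawn, from left to right, this step is a [1,6] shift of hydrogen from a methyl group, cis to the dipole on the far carbon of the vinyl group, to the nitrile carbon of a C-vinyl nitrile ylide, giving a 2-azatriene.

I commit to the bookkeeping. H5-C5 breaks and H5-C6 forms. C5-C9 rises to a double bond, C4-C3 rises to a double bond, C9-C4 drops to a single bond, and C6-N10 drops to a double bond. The formal charges on N10 and C3 are gone in the drawn product.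

Now the open questions. How high is the barrier? From which point do I count it? How far does the number move with the method, and with a continuum around the molecule?

The level is ωB97M-V/def2-TZVP//B3LYP-D3(BJ)/def2-SVP in the gas phase, the energies are given in electronic energy and a barrier is counted from the reactant at its lowest located minimum, unless something else is named. The climb comes out as a 14.5 kcal/mol barrier at ωB97M-V/def2-TZVP//B3LYP-D3(BJ)/def2-SVP in the gas phase, in electronic energy, above the reactant at its lowest located minimum.

The path itself starts from a minimum of its own. Counted from there, the saddle point stands at a 12.5 kcal/mol barrier at ωB97M-V/def2-TZVP//B3LYP-D3(BJ)/def2-SVP in the gas phase, in electronic energy, above the minimum at the reactant end of the path.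

Next I hold the geometries still and change the method. With the saddle point and the minima on both sides kept as optimised at B3LYP-D3(BJ)/def2-SVP, the barrier in electronic energy above the reactant at its lowest located minimum in the gas phase comes to 11.6 kcal/mol at B3LYP-D3(BJ)/def2-SVP, 14.8 kcal/mol at M06-2X/6-311+G(d,p), 14.1 kcal/mol at M06-2X/6-31G(d), 12.4 kcal/mol at ωB97X-D/def2-SVP and 14.5 kcal/mol at ωB97M-V/def2-TZVP.

I compare each against the method that made the geometries. One functional appears with two basis sets, and I take it now. In electronic energy in the gas phase, the change from B3LYP-D3(BJ)/def2-SVP to M06-2X/6-311+G(d,p)//B3LYP-D3(BJ)/def2-SVP raises the barrier, counted from the reactant at its lowest located minimum, by 3.2 kcal/mol. Its other basis set comes next: in electronic energy in the gas phase, the change from B3LYP-D3(BJ)/def2-SVP to M06-2X/6-31G(d)//B3LYP-D3(BJ)/def2-SVP raises the barrier, counted from the reactant at its lowest located minimum, by 2.5 kcal/mol. I take one more shift. In electronic energy in the gas phase, the change from B3LYP-D3(BJ)/def2-SVP to ωB97X-D/def2-SVP//B3LYP-D3(BJ)/def2-SVP moves the barrier, counted from the reactant at its lowest located minimum, by 0.8 kcal/mol: the two values count as about the same.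

Solvent comes now, with two solvents and two continuum models to go through. At B3LYP-D3(BJ)/def2-SVP, in electronic energy, the SMD (solvation model based on density) continuum model of acetonitrile in place of the gas phase raises the barrier, counted from the reactant at its lowest located minimum, by 1.6 kcal/mol. I change the solvent and keep the model: at B3LYP-D3(BJ)/def2-SVP, in electronic energy, the SMD (solvation model based on density) continuum model of toluene in place of the gas phase raises the barrier, counted from the reactant at its lowest located minimum, by 1.1 kcal/mol. I change the model and keep that solvent: at B3LYP-D3(BJ)/def2-SVP, in electronic energy, a conductor-like polarizable continuum model of toluene in place of the gas phase moves the barrier, counted from the reactant at its lowest located minimum, by 0.6 kcal/mol: the two values count as about the same.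

That leaves where the step leads. The step carries a -19.7 kcal/mol reaction energy at B3LYP-D3(BJ)/def2-SVP in the gas phase, in electronic energy, between the minima at the two ends of the path. It also carries a -24.2 kcal/mol reaction energy at ωB97M-V/def2-TZVP//B3LYP-D3(BJ)/def2-SVP in the gas phase, in electronic energy, between the minima at the two ends of the path.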